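`CC(=O)[N-:4][N+:9](C)=[CH2:3].C1CC1[CH:2]=[CH2:5]>>CC(=O)[N:4]1[N:9](C)[CH2:3][C@@H:2](C2CC2)[CH2:5]1`

`CC(=O)[N-:4][N+:9](C)=[CH2:3].CCC[CH:2]=[CH2:5]>>CCC[C@@H:2]1[CH2:3][N:9](C)[N:4](C(C)=O)[CH2:5]1`

The two reactions shown share their class: either one, taken from left to right as drawn, is a 1,3-dipolar cycloaddition of an azomethine imine to an alkene.

In the cyclopropyl member and the propyl member alike, the left-hand side holds two molecules, and one of them is the same azomethine imine: N9 carries a methyl group and the formal positive charge and is double-bonded to the methylene carbon C3, while its other neighbour N4 carries an acetyl group and the formal negative charge. The second molecule is in each case a terminal alkene, with C5 as its methylene end and C2 as the carbon that bears a substituent. The right-hand side is one molecule without formal charges, built on a saturated five-membered ring of N4, N9, C3, C2 and C5. It has two bonds that the left-hand side lacks: C3-C2 forms and N4-C5 forms, and these close the ring. C3-N9 drops to a single bond, and C2-C5 drops to a single bond. The one group changed is the substituent on C2: a cyclopropyl ring in the cyclopropyl member, an open propyl chain in the propyl member. On both sides of each reaction it stands directly on C2, an atom whose bonds change; in the product C2 is the ring carbon between C3 and C5.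

The same structures, those optimised in the gas phase, are used in both media; the four reaction energies are electronic energies, computed at B3LYP-D3(BJ)/def2-SVP; both reaction energies are defined alike: the difference between the separate, relaxed molecules of the two sides, with the left-hand side subtracted; two reaction energies within 1.0 kcal/mol of each other are too close to call; otherwise the more negative one is named as the lower.

Taken in the gas phase, the reaction energy is -46.3 kcal/mol in the cyclopropyl member's case and -47.2 kcal/mol in the propyl member's; the two differ by 0.9 kcal/mol: too close to call.

In a conductor-like polarizable continuum model of acetonitrile the reaction energy of the cyclopropyl member is -43.5 kcal/mol and that of the propyl member -44.8 kcal/mol: a difference of 1.3 kcal/mol, and the propyl member lies lower.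

The difference, the propyl member's reaction energy less the cyclopropyl member's, is itself a reaction energy: that of a formal exchange, the propyl member's reaction run forwards and the cyclopropyl member's run backwards.

From the gas phase to the conductor-like model of acetonitrile, +2.8 kcal/mol is the shift of the cyclopropyl member's reaction energy and +2.4 kcal/mol that of the propyl member's: the difference goes from -0.9 kcal/mol to -1.3 kcal/mol, a change of 0.4 kcal/mol.

The count for this class covers 113 pairs built from 146 reactions: a reaction energy shifts by 4.2 kcal/mol in the median, a difference by 1.0 kcal/mol (sizes only); eight in ten differences change by 1.7 kcal/mol at most; for the 82 pairs that can be ranked in the gas phase, the ranking in the conductor-like model of acetonitrile is the same in 71, reversed in 1 and too close to call in 10; this pair was itself counted.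

Looking ahead to the next pair of this class, estimate the difference in the conductor-like model of acetonitrile by the one in the gas phase; eight times out of ten the two lie within 1.7 kcal/mol; in 71 of the 82 ranked pairs the lower member stays the same; one reaction energy alone shifts by 4.2 kcal/mol in the median, at least double the 1.0 kcal/mol of a difference; whether the continuum model is right in itself, these counts do not say.

Held against that rule, this pair's difference changes by 0.4 kcal/mol, within the rule's 1.7 kcal/mol; in the gas phase no lower member can be named, while in the conductor-like model of acetonitrile the propyl member lies lower.

How often such an estimate holds was counted on some computed cases of the class; for further cases it may hold less often.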